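The question is which bonds change in the step `Cl[C:7]1=[CH:5]C[CH:1]=[CH:6]1.N#C[C:2]#[CH:3]>>N#C[C:2]1=[CH:3][C@@H:5]2C[C@H:1]1[CH:6]=[C:7]2Cl` and where its barrier stands among the steps of its class. The step drawn here, read from left to right, is a Diels-Alder reaction with an alkyne as the dienophile.

The chlorine atom sits on C7, an inner carbon of the diene, which is bonded to the reacting end C5 and to C6. The other reacting end, C1, has C6 as its neighbour, and C1 and C5 each bear one hydrogen. A methylene group links C5 and C1 and closes the five-membered carbon ring of `Cl[C:7]1=[CH:5]C[CH:1]=[CH:6]1`, in which C5-C7 and C6-C1 are the two double bonds and C7-C6 is the single bond between them. In `[CH:3]#[C:2]C#N` the triple bond C3-C2 carries a cyano group on C2 and a hydrogen on C3.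

Two bonds form. C5-C3 joins the diene end beside the chlorine-bearing carbon to the hydrogen-bearing alkyne carbon, and C1-C2 joins the other diene end to the cyano-bearing alkyne carbon. In the same step C5-C7 drops to a single bond and C6-C1 drops to a single bond, C7-C6 rises to a double bond, and C3-C2 passes from a triple to a double bond. At the saddle point the reacting atoms C1, C2, C3, C5, C6 and C7 form a ring of six atoms.

New in the product `N#C[C:2]1=[CH:3][C@@H:5]2C[C@H:1]1[CH:6]=[C:7]2Cl` is a six-membered carbon ring, bridged across C5 and C1 by the methylene group. C5 and C1 are now saturated carbons with one hydrogen each, C7 holds the chlorine on a double bond, and C2 holds the cyano group on a double bond.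

Counted from the separated molecules: electronic energies, gas phase, geometries from B3LYP-D3(BJ)/def2-SVP throughout. This step's barrier is 17.1 kcal/mol at B3LYP/def2-SVP and 9.9 kcal/mol at B3LYP-D3(BJ)/def2-SVP: it moves by -7.2 kcal/mol. Eight of ten of the 78 steps of its class computed alike show a move between -9.8 kcal/mol and -7.3 kcal/mol, with a median of -8.5 kcal/mol: this step lies over the upper end of that span. A next step of this class computed alike: its barrier at B3LYP/def2-SVP plus the class's median, give or take 1.3 kcal/mol, is what to expect at B3LYP-D3(BJ)/def2-SVP: it held in eight of ten or more of these steps. For this step the sum is 8.6 kcal/mol and the barrier at B3LYP-D3(BJ)/def2-SVP 9.9 kcal/mol: 1.3 kcal/mol apart, within the allowance; the allowance is the longer of the span's two sides, so a step beyond the span's nearer end can still lie within the allowance; without the median added the miss is 7.2 kcal/mol; this step is one of the 78 steps counted.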